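A: Look at `c1coc([C:7](/[CH:3]=[CH:1]\[CH:8]=[CH2:4])=[O:6])n1` as drawn. C7 is a ketone carbon: it bears O6, an oxazole ring on one side and the chain on the other. The chain runs from C7 over C3, C1 and C8 to the methylene end C4, and the double bond between C3 and C1 is drawn cis.

B: And the product?

A: `c1coc([C:7]2=[CH:3][CH:1]=[CH:8][CH2:4][O:6]2)n1`, a six-membered ring with one oxygen in it, the oxazole still on C7. One bond is made: C4-O6 forms. Nothing is cut.

B: The drawn double bonds have to move, then.

A: Yes. C3-C7 rises to a double bond. C8-C1 rises to a double bond. C4-C8 drops to a single bond, C1-C3 drops to a single bond, and C7-O6 drops to a single bond.

B: What would one say without a calculation?

A: The forecaster reasoned that this is a pericyclic ring closure of a dienone with a single bond made and a pi system that rearranges around it. It thought that such a closure would run through one transition state in one stage. The forecaster argued that closures onto a carbonyl oxygen should cost less than those of all-carbon trienes, and it expected the oxazole to take up some developing charge at C7. The forecaster assumed that reactant and product would lie close in energy, so it expected a central transition state.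

B: Conventions, then the path.

A: For the energies, the level is B3LYP-D3(BJ)/def2-SVP in the gas phase and the energies are given in electronic energy, unless something else is named; a barrier is counted from the minimum at the reactant end of the path. For the bonds, the charges are IAO charges and the bond orders are of Wiberg's kind, in the IAO basis.

B: Where do C4 and O6 stand near the start of the stretch?

A: In the calculation, at 7% of the stretch of the path in which the bonds change the electronic energy at B3LYP-D3(BJ)/def2-SVP in the gas phase is 12.7 kcal/mol above the minimum at the reactant end of the path, with C4-O6 at 2.27 Å (bond order 0.12).

B: Where along that stretch is the top?

A: On the computed path the transition state comes at 43% of the stretch of the path in which the bonds change.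

B: Now a look at the same pair of atoms just past the top.

A: There, at 50% of the stretch of the path in which the bonds change the electronic energy at B3LYP-D3(BJ)/def2-SVP in the gas phase is 17.0 kcal/mol above the minimum at the reactant end of the path, with C4-O6 at 1.92 Å (bond order 0.46).

B: How high is the top itself?

A: The path's own level gives a barrier of 17.3 kcal/mol in electronic energy above the minimum at the reactant end of the path at B3LYP-D3(BJ)/def2-SVP in the gas phase. A single point on the same geometry yields a barrier of 17.3 kcal/mol in electronic energy above the minimum at the reactant end of the path at ωB97M-V/def2-TZVP//B3LYP-D3(BJ)/def2-SVP in the gas phase.

B: So what became of the forecast? Height to begin with.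

A: On the height: the blind forecast of 23.0 kcal/mol for the barrier in electronic energy above the minimum at the reactant end of the path at B3LYP-D3(BJ)/def2-SVP in the gas phase lies 5.7 kcal/mol over the calculated value.

B: The location of the saddle point?

A: The blind forecast that the transition state would be central does not hold: judged by how far the bond changes have come, the transition state is early.

B: And the course of the path?

A: As to its shape, the forecast that the path would run in one stage holds: the path has a single stage.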